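How do I read this step from its structures, and what do I carry over to a further step like it: `[N-:9]=[N+:7]=[O:6].C[C:5](C)=[CH:1]Oc1ccccc1>>C[C:5]1(C)[N:9]=[N:7][O:6][C@H:1]1Oc1ccccc1`?

Start with what sits on the two alkene carbons. C5 carries two methyl groups, C1 carries one hydrogen and a phenoxy group attached through its oxygen, and a double bond joins C1 to C5. The partner is nitrous oxide, a chain of three atoms with N7 in the middle, N9 at one end and O6 at the other; as drawn, N9 bears a formal negative charge and N7 a formal positive one.

The step drawn here, read from left to right, is a 1,3-dipolar cycloaddition of nitrous oxide to an alkene.

The product side holds one molecule, with a ring of five atoms: C5, N9, N7, O6 and C1 in that order, closed by the bond from C1 to C5. Two bonds are new. O6-C1 forms at the carbon with the phenoxy group, and N9-C5 forms at the carbon with the two methyl groups. C1-C5 drops to a single bond, and O6-N7 drops to a single bond. No atom leaves either molecule, and both formal charges are gone from the product. C1 now bears four different groups, namely hydrogen, the phenoxy oxygen, O6 and C5, and its configuration is drawn.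

By reaction energy is meant the difference between the separate, relaxed molecules of the two sides; one set of geometries, optimised at B3LYP-D3(BJ)/def2-SVP, serves both levels; all energies are electronic energies in the gas phase. At B3LYP/def2-SVP this step's reaction energy is -6.7 kcal/mol; at B3LYP-D3(BJ)/def2-SVP it is -12.1 kcal/mol, a shift of -5.4 kcal/mol. In this class, with 152 steps counted, the median shift is -5.1 kcal/mol, with eight of ten between -6.3 kcal/mol and -3.9 kcal/mol; among those counted, this step lies inside that span. Given a further step of the class, take 5.1 kcal/mol off its reaction energy at B3LYP/def2-SVP to estimate the one at B3LYP-D3(BJ)/def2-SVP, allowing 1.2 kcal/mol (how far the span above reaches from its median); what the margin covers is the shift's spread among the counted steps, not the error of either level. This step by the rule: -6.7 kcal/mol less 5.1 kcal/mol comes to -11.8 kcal/mol; the value computed at B3LYP-D3(BJ)/def2-SVP is -12.1 kcal/mol; the difference, 0.3 kcal/mol, is inside the margin.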